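What exactly is "the barrier" for this ring losing dihydrogen, when one saddle point seems to carry several numbers?

Let us begin with the drawing, before any energy: `C1CCC(N2[CH2:7][CH:3]=[CH:8][CH2:5]2)C1>>C1CCC(n2[cH:7][cH:3][cH:8][cH:5]2)C1.[H][H]`. The nitrogen carries a cyclopentyl group and sits in a five-membered ring between C7 and C5. Each of those two carbons bears two hydrogens, and H7 on C7 and H5 on C5 are the ones that leave. C7 is joined to C3, C5 is joined to C8, and C3 and C8 share the ring's double bond. As drawn, from left to right, this step is a loss of dihydrogen from a five-membered ring (a 1,4-elimination across the ring). The H7-C7 and C5-H5 bonds break, and H7-H5 forms. As drawn, C7-C3 rises to a double bond, C8-C5 rises to a double bond, and C3-C8 drops to a single bond, which leaves a pyrrole ring.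

Nothing so far needs a computer. From the structures alone, the forecaster reasoned that the step would be costly. It reasoned that two strong carbon-hydrogen bonds must stretch before the new hydrogen-hydrogen bond gives anything back. It thought the ring would force H7 and H5 toward each other across the nitrogen. The forecaster also reasoned that the new pyrrole ring would repay only part of the price of the overall bond change. It expected the step to end mildly uphill.

Now remember that a barrier is one saddle point measured against a chosen energy, level and medium, so each of those choices gets its turn. To begin, energies are given in electronic energy at ωB97M-V/def2-TZVP//B3LYP-D3(BJ)/def2-SVP in the gas phase and a barrier is counted from the reactant at its lowest located minimum, unless something else is named. For this ring the calculation finds a barrier of 48.1 kcal/mol in electronic energy above the reactant at its lowest located minimum at ωB97M-V/def2-TZVP//B3LYP-D3(BJ)/def2-SVP in the gas phase. The blind forecast of 50.0 kcal/mol for the barrier in electronic energy above the reactant at its lowest located minimum at ωB97M-V/def2-TZVP//B3LYP-D3(BJ)/def2-SVP in the gas phase proved 1.9 kcal/mol too high, which counts as a hit.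

Next, the starting point of the count. Only one molecule stands on the left of the drawing, so the count starts from that one molecule. The minimum at the reactant end of the path is a starting point of its own, and from there the climb appears as a barrier of 48.1 kcal/mol in electronic energy above the minimum at the reactant end of the path at ωB97M-V/def2-TZVP//B3LYP-D3(BJ)/def2-SVP in the gas phase.

Now keep the geometries and change only the method for the energy. The barrier in electronic energy above the reactant at its lowest located minimum in the gas phase, always with the saddle point and the minima on both sides as optimised at B3LYP-D3(BJ)/def2-SVP, comes to 45.7 kcal/mol at B3LYP-D3(BJ)/def2-SVP, 46.5 kcal/mol at B3LYP-D3(BJ)/def2-TZVP, 50.4 kcal/mol at M06-2X/6-31G(d), 49.4 kcal/mol at ωB97X-D/def2-TZVP and 48.1 kcal/mol at ωB97M-V/def2-TZVP. Three comparisons with the geometry's own level come next. Set against B3LYP-D3(BJ)/def2-SVP, B3LYP-D3(BJ)/def2-TZVP//B3LYP-D3(BJ)/def2-SVP moves the barrier, counted from the reactant at its lowest located minimum, by 0.8 kcal/mol: the two values count as about the same; both barriers are in electronic energy in the gas phase. Then, set against B3LYP-D3(BJ)/def2-SVP, M06-2X/6-31G(d)//B3LYP-D3(BJ)/def2-SVP raises the barrier, counted from the reactant at its lowest located minimum, by 4.7 kcal/mol; both barriers are in electronic energy in the gas phase. Finally, set against B3LYP-D3(BJ)/def2-SVP, ωB97X-D/def2-TZVP//B3LYP-D3(BJ)/def2-SVP raises the barrier, counted from the reactant at its lowest located minimum, by 3.7 kcal/mol; both barriers are in electronic energy in the gas phase.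

Last among the choices comes the surrounding medium, with two continuum models for each of two solvents. At B3LYP-D3(BJ)/def2-SVP, in electronic energy, a conductor-like polarizable continuum model of acetonitrile in place of the gas phase lowers the barrier, counted from the reactant at its lowest located minimum, by 1.2 kcal/mol. Alongside it, at B3LYP-D3(BJ)/def2-SVP, in electronic energy, the SMD (solvation model based on density) continuum model of acetonitrile in place of the gas phase lowers the barrier, counted from the reactant at its lowest located minimum, by 1.1 kcal/mol. For the other solvent, at B3LYP-D3(BJ)/def2-SVP, in electronic energy, a conductor-like polarizable continuum model of toluene in place of the gas phase moves the barrier, counted from the reactant at its lowest located minimum, by 0.7 kcal/mol: the two values count as about the same. Its second model tells us that at B3LYP-D3(BJ)/def2-SVP, in electronic energy, the SMD (solvation model based on density) continuum model of toluene in place of the gas phase moves the barrier, counted from the reactant at its lowest located minimum, by 0.4 kcal/mol: the two values count as about the same.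

So where does the step lead? The path closes with a 4.3 kcal/mol reaction energy in electronic energy between the minima at the two ends of the path at ωB97M-V/def2-TZVP//B3LYP-D3(BJ)/def2-SVP in the gas phase. The geometry's own level shows a 2.2 kcal/mol reaction energy in electronic energy between the minima at the two ends of the path at B3LYP-D3(BJ)/def2-SVP in the gas phase. The step comes to a 6.0 kcal/mol reaction energy in electronic energy between the separate, relaxed molecules of the two sides at ωB97M-V/def2-TZVP//B3LYP-D3(BJ)/def2-SVP in the gas phase. On the reaction energy, the blind forecast of 8.0 kcal/mol for the reaction energy in electronic energy between the separate, relaxed molecules of the two sides at ωB97M-V/def2-TZVP//B3LYP-D3(BJ)/def2-SVP in the gas phase proved 2.0 kcal/mol too high, which counts as a hit.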